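Start with the bonds in `C[B:8](C)[O:7][CH:4]=[CH2:6].CC(C)[CH:9]=[O:3]>>CC(C)[C@@H:9]([CH2:6][CH:4]=[O:7])[O:3][B:8](C)C`: C6-C9 forms, B8-O3 forms and O7-B8 breaks. C4-O7 rises to a double bond, C6-C4 drops to a single bond, and O3-C9 drops to a single bond. As drawn, from left to right, this step is an aldol addition of a boron enolate to an aldehyde over a ring of six in which boron passes from the enolate's oxygen to the aldehyde's. At the saddle point the reacting atoms form a ring of six atoms, and the calculation finds it a chair.

A sceptic wants three things settled here. How high is the barrier? In which kind of energy is it told? From which zero is it counted? Here the level is ωB97M-V/def2-TZVP//B3LYP-D3(BJ)/def2-SVP in the gas phase, energies are told in electronic energy and a barrier is measured from the separated molecules, save where something else is named. On that convention the calculation gives the step a barrier of 2.8 kcal/mol above the separated molecules, in electronic energy at ωB97M-V/def2-TZVP//B3LYP-D3(BJ)/def2-SVP in the gas phase.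

Is that figure the whole story? Bare electronic energy leaves vibration out, so what changes once vibration is counted? With zero-point energy the step carries a barrier of 5.6 kcal/mol above the separated molecules, in electronic energy with zero-point energy at ωB97M-V/def2-TZVP//B3LYP-D3(BJ)/def2-SVP in the gas phase. The enthalpy of activation is the heat taken up at constant pressure in going from the starting point of the count to the transition state. Enthalpy assigns the step a barrier of 4.2 kcal/mol above the separated molecules, in enthalpy at ωB97M-V/def2-TZVP//B3LYP-D3(BJ)/def2-SVP in the gas phase. What does free energy say? The harmonic treatment yields a barrier of 20.3 kcal/mol above the separated molecules, in free energy (harmonic, 1 atm) at ωB97M-V/def2-TZVP//B3LYP-D3(BJ)/def2-SVP in the gas phase. Are the low modes a weak point? Treated after Grimme, they leave a barrier of 20.3 kcal/mol above the separated molecules, in free energy (low modes after Grimme, 1 atm) at ωB97M-V/def2-TZVP//B3LYP-D3(BJ)/def2-SVP in the gas phase. And does the standard state matter? Taken at the other standard state, the same treatment gives a barrier of 18.4 kcal/mol above the separated molecules, in free energy (low modes after Grimme, 1 M) at ωB97M-V/def2-TZVP//B3LYP-D3(BJ)/def2-SVP in the gas phase.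

All of these count from the separated molecules. Yet the two partners also meet in a complex, the minimum at the reactant end of the path. How far apart do the two zeros lie? Counted from the complex of the two partners the barrier in electronic energy at B3LYP-D3(BJ)/def2-SVP in the gas phase is 6.9 kcal/mol higher than counted from the separated molecules. Keep basis-set superposition in mind: with a double-zeta basis, partners that sit close use each other's basis functions, so the complex and the saddle point both come out a few kcal/mol too low relative to the separated molecules. What, then, does the complex give at the level named at the outset? Counted from it, the step shows a barrier of 7.8 kcal/mol above the complex of the two partners, in electronic energy at ωB97M-V/def2-TZVP//B3LYP-D3(BJ)/def2-SVP in the gas phase. Does free energy alter that count? With low modes after Grimme, the same start leads to a barrier of 12.3 kcal/mol above the complex of the two partners, in free energy (low modes after Grimme, 1 atm) at ωB97M-V/def2-TZVP//B3LYP-D3(BJ)/def2-SVP in the gas phase.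

Where does the step lead? The path has a reaction energy of -20.7 kcal/mol between the minima at the two ends of the path, in electronic energy at B3LYP-D3(BJ)/def2-SVP in the gas phase. The step ends with a reaction energy of -21.6 kcal/mol between the minima at the two ends of the path, in electronic energy at ωB97M-V/def2-TZVP//B3LYP-D3(BJ)/def2-SVP in the gas phase.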